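With `COC(=O)[N:5]=[N+:9]=[N-:1].FC(F)C[C:8]#[CH:7]>>COC(=O)[n:5]1[n:9][n:1][c:8](CC(F)F)[cH:7]1` on the board, the forecaster thought that the ester group on N5 should pull electron density out of the azide. The step drawn here, read from left to right, is a 1,3-dipolar cycloaddition of an azide to an alkyne. Partner A is `COC(=O)[N:5]=[N+:9]=[N-:1]`, which bears N1, N5 and N9, and partner B is `[CH:7]#[C:8]CC(F)F`, which bears C7 and C8. Let us read the drawing slowly before we go on. The ester group stands on N5, N9 is the middle nitrogen of the chain, and N1 is the bare terminal one. C7 is the terminal alkyne carbon with its hydrogen, and C8 carries a methylene joined to a carbon with two fluorines. Two new bonds are drawn, N5-C7 and N1-C8. The product is a five-membered ring of three nitrogens and two carbons.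

Now back to that line of thought. The forecaster reasoned that the ester group should lower the accepting orbital of the azide and make it a more reactive dipole than a simple alkyl azide. It reasoned that the difluoromethyl group should withdraw only mildly from its place one carbon away from the triple bond. The forecaster concluded that the barrier should sit noticeably below that of unactivated partners.

The shape came next in that reasoning. The forecaster expected two forming bonds of similar but unequal length. It reasoned that C7 should carry the larger orbital coefficient, so that N5-C7 would be the shorter bond and N1-C8 slightly longer. The forecaster judged that both bonds should still be over their final lengths while the partners should already be bent toward the ring. It concluded that the transition state should sit near the middle of the path.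

We turn to the calculation and start with geometry. The path has a single stage, and the saddle point on it carries a single imaginary frequency of 376i cm-1. Of the stretching of the two forming bonds in the imaginary mode, N1-C8 makes up 70%. Take the new bond at C7 next: the optimised structure has an N5-C7 distance of 2.18 Å at the transition state. The forecast of 2.18 Å for N5-C7 was exactly right, which counts as a hit. At C8 the structure shows an N1-C8 distance of 2.19 Å. On the bond to C8, the forecast of 2.28 Å for N1-C8 was 0.09 Å too long, which counts as a hit. For scale, we write beside them an N5-C7 distance of 1.37 Å at the product end of the path and an N1-C8 distance of 1.38 Å.

How far have these bonds come? The bond orders are of Wiberg's kind, in the IAO basis and the charges are IAO charges, at B3LYP-D3(BJ)/def2-SVP. We chalk up an N5-C7 bond order of 0.27 at the transition state and an N1-C8 bond order of 0.29. On the partners' own multiple bonds we find an N9-N1 bond order of 2.16 and a C7-C8 bond order of 2.53. At the transition state, N1-C8 and N5-C7 are about equally far along. On average the two forming bonds stand at 23% of their change in bond order at the transition state. The blind forecast that the transition state would be central does not hold: this is an early transition state.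

What about charge across the two partners? Partner A has taken up 0.07 e of charge at the transition state, and partner B has given up 0.07 e of charge at the transition state.

Now we need energies, and energies are given in electronic energy at ωB97X-D/def2-TZVP//B3LYP-D3(BJ)/def2-SVP in the gas phase and a barrier is counted from the separated molecules, unless something else is named. What does it cost to bend each partner into shape? The electronic distortion energy of partner A at B3LYP-D3(BJ)/def2-SVP in the gas phase, 20.5 kcal/mol, is larger than that of partner B, 7.4 kcal/mol. Set against that on the board is an electronic interaction energy of -14.2 kcal/mol between the two distorted partners at the transition state at B3LYP-D3(BJ)/def2-SVP in the gas phase. The whole step carries a reaction energy that comes to -67.2 kcal/mol in electronic energy between the separate, relaxed molecules of the two sides at ωB97X-D/def2-TZVP//B3LYP-D3(BJ)/def2-SVP in the gas phase. The climb comes out first as a 13.6 kcal/mol barrier in electronic energy above the separated molecules at B3LYP-D3(BJ)/def2-SVP in the gas phase. The barrier we quote for this step is a 22.5 kcal/mol barrier in electronic energy above the separated molecules at ωB97X-D/def2-TZVP//B3LYP-D3(BJ)/def2-SVP in the gas phase. The blind forecast of 24.0 kcal/mol for the barrier in electronic energy above the separated molecules at ωB97X-D/def2-TZVP//B3LYP-D3(BJ)/def2-SVP in the gas phase was 1.5 kcal/mol too high, which counts as a hit.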